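Two new bonds have to be made in `CC/[CH:1]=[N+:3](/C)[O-:5].CS(=O)(=O)/[CH:4]=[CH:7]/C>>CC[C@@H:1]1[N:3](C)[O:5][C@@H:7](C)[C@@H:4]1S(C)(=O)=O`: C1-C4 forms and O5-C7 forms. No bond is drawn as broken outright, yet C1-N3 drops to a single bond and C4-C7 drops to a single bond. C1 carries the ethyl group, C4 the methylsulfonyl group, C7 a methyl group, and N3 a methyl group of its own. Read off the drawing, the product `CC[C@H]1[C@@H](S(C)(=O)=O)[C@H](C)ON1C` holds a five-membered ring.

As drawn, from left to right, this step is a 1,3-dipolar cycloaddition of a nitrone to an alkene.

The saddle point in question has the exo shape, with the methylsulfonyl group as the reference. What is one number for this step worth? How high is the barrier, counted from where? And what becomes of the figure when the same geometries are evaluated at other levels? A height says nothing until its terms are named. For the energies here, the level is ωB97M-V/def2-TZVP//B3LYP-D3(BJ)/def2-SVP in the gas phase, the energies are given in electronic energy and a barrier is counted from the separated molecules, unless something else is named. The partners face a barrier of 10.1 kcal/mol at ωB97M-V/def2-TZVP//B3LYP-D3(BJ)/def2-SVP in the gas phase, in electronic energy, above the separated molecules.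

Where else can the count start? The two partners also form a complex, and that minimum is a starting point of its own. From there the partners face a barrier of 20.6 kcal/mol at ωB97M-V/def2-TZVP//B3LYP-D3(BJ)/def2-SVP in the gas phase, in electronic energy, above the complex of the two partners. Both figures belong to one and the same saddle point. How far apart do the two zeros lie? Counted from the complex of the two partners the barrier in electronic energy at B3LYP-D3(BJ)/def2-SVP in the gas phase is 15.4 kcal/mol higher than counted from the separated molecules. Keep basis-set superposition in mind: with a double-zeta basis, partners that sit close use each other's basis functions, so the complex and the saddle point both come out a few kcal/mol too low relative to the separated molecules.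

Now hold the structures fixed and change the method. What does each level give for these same geometries? The barrier in electronic energy above the separated molecules in the gas phase, always with the saddle point and the minima on both sides as optimised at B3LYP-D3(BJ)/def2-SVP, comes to 2.3 kcal/mol at B3LYP-D3(BJ)/def2-SVP, 15.9 kcal/mol at B3LYP/6-31G(d), 10.7 kcal/mol at ωB97X-D/6-311+G(d,p) and 10.1 kcal/mol at ωB97M-V/def2-TZVP. Each shift needs a reference, and the reference here is the level at which the structures were optimised. Against that reference, from B3LYP-D3(BJ)/def2-SVP to B3LYP/6-31G(d)//B3LYP-D3(BJ)/def2-SVP the barrier, counted from the separated molecules, rises by 13.6 kcal/mol; both barriers are in electronic energy in the gas phase. The same reference serves for the next case: from B3LYP-D3(BJ)/def2-SVP to ωB97X-D/6-311+G(d,p)//B3LYP-D3(BJ)/def2-SVP the barrier, counted from the separated molecules, rises by 8.4 kcal/mol; both barriers are in electronic energy in the gas phase.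

Where does the step lead once the ring has closed? The optimised structures have a reaction energy of -15.8 kcal/mol at B3LYP-D3(BJ)/def2-SVP in the gas phase, in electronic energy, between the minima at the two ends of the path. The step has a reaction energy of -20.6 kcal/mol at ωB97M-V/def2-TZVP//B3LYP-D3(BJ)/def2-SVP in the gas phase, in electronic energy, between the minima at the two ends of the path.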